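`CCC[C:1](COC)=[O+:8][BH3-:3]`

In the reactant, C1 carries a propyl chain and a methoxymethyl group, and a double bond joins it to O8. O8 bears a positive formal charge and is bonded to B3, which bears a negative formal charge and holds H3 and two further hydrogens. The reaction as drawn is `CCC[C:1](COC)=[O+:8][BH3-:3]>>CCC[C@H:1](COC)[O:8][BH2:3]`. As drawn, from left to right, this step is a hydride shift from boron to carbon in the Lewis adduct of a borane and a carbonyl compound.

The discussion of this case can begin with what the two sides of the drawing require. H3-C1 forms and B3-H3 breaks. C1-O8 drops to a single bond, and both formal charges are gone from the right-hand side. B3 and C1 are both bonded to O8 in the reactant, so H3 passes between two neighbours of the same oxygen. On the right, C1 bears four different groups, the propyl chain, the methoxymethyl group, the former H3 and O8, and the drawing gives that centre one configuration. B3 stays bonded to O8 and keeps its two further hydrogens. The ether oxygen of the methoxymethyl group stands two bonds from C1 and takes part in none of the drawn bond changes. What the drawing leaves open is the height of the path and the place of its transition state.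

Throughout, energies are given in electronic energy at B3LYP-D3(BJ)/def2-SVP in the gas phase, unless something else is named, and a barrier is counted from the minimum at the reactant end of the path. For the bonds, the bond orders are of Wiberg's kind, in the IAO basis.

How high does the path go between its two ends? The calculation finds a barrier in electronic energy above the minimum at the reactant end of the path at B3LYP-D3(BJ)/def2-SVP in the gas phase that comes to 15.8 kcal/mol. Beside it stands a barrier in electronic energy above the minimum at the reactant end of the path at ωB97M-V/def2-TZVP//B3LYP-D3(BJ)/def2-SVP in the gas phase that comes to 13.6 kcal/mol. Where on the path does the transition state lie? The transition state comes at 0% of the stretch of the path in which the bonds change. And how far have the two bonds to H3 changed at that point? The two forming and breaking bonds have made 5% of their change in bond order at the transition state, on average: by that measure (under 40% early, over 60% late) it is early; where it lies on the way, in per cent of the stretch, is another measure. The path has a single stage.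

The atom to follow along this path is H3, with its bonds to B3 and C1. 1% into the stretch of the path in which the bonds change, the electronic energy at B3LYP-D3(BJ)/def2-SVP in the gas phase stands at 15.8 kcal/mol above the minimum at the reactant end of the path; H3-C1 is 2.10 Å long (bond order 0.05), B3-H3 is 1.24 Å long (0.89). Next, the eye stays on B3-H3 and H3-C1. 50% into that stretch the energy stands at -2.2 kcal/mol; H3-C1 is 1.19 Å long (bond order 0.65), B3-H3 is 1.51 Å long (0.23). At 50% of that stretch the path is not yet at its end: the energy there lies 30.2 kcal/mol above the minimum at the product end of the path. The step has a -32.4 kcal/mol reaction energy in electronic energy between the minima at the two ends of the path at B3LYP-D3(BJ)/def2-SVP in the gas phase.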